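A: Read the reactant as drawn, `[H]/N=[CH:4]\[CH2:5]/[C:2](=N/[H])[O:9]C`. The methylene carbon C5 stands between two imine carbons. C4 carries one hydrogen and its imine nitrogen. C2 carries its own imine nitrogen and the methoxy oxygen O9.

B: And the products?

A: `N=[C:2]=[CH2:5]` and `[H]/N=[CH:4]\[O:9]C`. The methoxy group ends up on C4, and C5 stays with C2.

B: Then which bonds have to change?

A: C4-O9 forms. C5-C4 breaks, and C2-O9 breaks. C5-C2 is drawn single in the reactant and rises to a double bond in the product.

B: Four atoms, then: C2, C5, C4 and O9. How are they arranged at the saddle point?

A: In the calculation the reacting atoms form a ring of four atoms there. The methoxy oxygen passes from C2 to C4 while the molecule splits into two fragments.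

B: Where do the geometries come from?

A: The saddle point and the minima on both sides were optimised at B3LYP-D3(BJ)/def2-SVP. The other levels are single points on those structures.

B: Before any energy, state the convention.

A: Here the level is B3LYP-D3(BJ)/def2-SVP in the gas phase and the energies are given in electronic energy, unless something else is named; a barrier is counted from the minimum at the reactant end of the path.

B: Two questions are open. What does the dispersion term do to the barrier of this step? And what does going to ωB97M-V/def2-TZVP do to it?

A: The dispersion term comes up at once: at B3LYP-D3(BJ)/def2-SVP, in electronic energy, the D3(BJ) dispersion term moves the barrier, counted from the minimum at the reactant end of the path, by 0.1 kcal/mol, which counts as about the same.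

B: And the other level?

A: For this saddle point, set against B3LYP-D3(BJ)/def2-SVP, ωB97M-V/def2-TZVP//B3LYP-D3(BJ)/def2-SVP raises the barrier, counted from the minimum at the reactant end of the path, by 4.0 kcal/mol, both in electronic energy in the gas phase.

B: Now the barriers themselves. How high is the step at each level?

A: As computed, the barrier in electronic energy above the minimum at the reactant end of the path in the gas phase, always with the saddle point and the minima on both sides as optimised at B3LYP-D3(BJ)/def2-SVP, comes to 81.1 kcal/mol at B3LYP-D3(BJ)/def2-SVP, 81.2 kcal/mol at B3LYP/def2-SVP and 85.1 kcal/mol at ωB97M-V/def2-TZVP.

B: Now the reaction energies. What is the value at the geometry's own level?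

A: The path ends with a 25.5 kcal/mol reaction energy in electronic energy between the minima at the two ends of the path at B3LYP-D3(BJ)/def2-SVP in the gas phase.

B: With the dispersion term left out?

A: That single point yields a 23.9 kcal/mol reaction energy in electronic energy between the minima at the two ends of the path at B3LYP/def2-SVP//B3LYP-D3(BJ)/def2-SVP in the gas phase.

B: And the remaining level?

A: There the calculation arrives at a 27.8 kcal/mol reaction energy in electronic energy between the minima at the two ends of the path at ωB97M-V/def2-TZVP//B3LYP-D3(BJ)/def2-SVP in the gas phase.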